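Begin at the reactant end of the path, with nothing taken on trust but the drawing: `FC(F)(F)O/[CH:3]=[CH:6]/[CH2:8][B:5](Cl)Cl>>FC(F)(F)O[C@@H:3]([CH:6]=[CH2:8])[B:5](Cl)Cl`. Read the left side atom by atom. C3 carries the oxygen of the trifluoromethoxy group and is double-bonded to C6. C6 is singly bonded to C8, a methylene carbon, and C8 holds B5, which also bears two chlorine atoms. Now the right side. B5, still with its two chlorines, stands on C3, and C3 keeps its oxygen and its hydrogen. C6 and C8 now form the terminal double bond.

As drawn, from left to right, this step is a 1,3-borotropic shift of an allylboron compound.

What the drawing demands is plain enough: B5-C3 forms and B5-C8 breaks. C6-C3 drops to a single bond, and C8-C6 rises to a double bond. As drawn, B5 changes place from one end of the three-carbon chain to the other. C3 is drawn as a stereocentre on the right. A drawing gives bonds; distances and energies have to come from the calculation. Two conventions come with them. The level is B3LYP-D3(BJ)/def2-SVP in the gas phase and the energies are given in electronic energy, unless something else is named; a barrier is counted from the minimum at the reactant end of the path. Bond orders are Wiberg bond orders in the IAO basis.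

How long are B5-C8 and B5-C3 at the opening point of the stretch in which the bonds change, and what does that point cost? 3% into the stretch of the path in which the bonds change, the electronic energy at B3LYP-D3(BJ)/def2-SVP in the gas phase stands at 11.5 kcal/mol above the minimum at the reactant end of the path; B5-C3 is 2.56 Å long (bond order 0.10), B5-C8 is 1.58 Å long (0.95).

C3 and C8 are the two carbon atoms to keep an eye on. Where does the transition state lie? The transition state comes at 60% of the stretch of the path in which the bonds change. How much of the change in bond order of B5-C3 and B5-C8 has been made there? The two forming and breaking bonds have made 55% of their change in bond order at the transition state, on average: by that measure (under 40% early, over 60% late) it is central; where it lies on the way, in per cent of the stretch, is another measure.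

How high does the transition state stand? The climb comes out as a barrier in electronic energy above the minimum at the reactant end of the path at B3LYP-D3(BJ)/def2-SVP in the gas phase that comes to 28.2 kcal/mol. Beside it stands a barrier in electronic energy above the minimum at the reactant end of the path at ωB97M-V/def2-TZVP//B3LYP-D3(BJ)/def2-SVP in the gas phase that comes to 25.8 kcal/mol.

Along the path the bonds change in one stage.

Look past the transition state, at B5-C8 and B5-C3: what lengths and bond orders does the calculation give there? 75% into the stretch of the path in which the bonds change, the electronic energy at B3LYP-D3(BJ)/def2-SVP in the gas phase stands at 24.6 kcal/mol above the minimum at the reactant end of the path; B5-C3 is 1.64 Å long (bond order 0.80), B5-C8 is 2.13 Å long (0.32). At 75% of that stretch the path is not yet at its end: the energy there lies 20.8 kcal/mol above the minimum at the product end of the path. Then comes a reaction energy of 3.8 kcal/mol in electronic energy between the minima at the two ends of the path at B3LYP-D3(BJ)/def2-SVP in the gas phase.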